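Two cyano groups and one amide stand next to the reacting atoms in `CC(=O)N(C)[C:10]1=[CH:11][C@@H:2]2[CH2:7][CH2:4][C@H:1]1[C:5](C#N)=[C:8]2C#N>>CC(=O)N(C)[c:10]1[cH:11][cH:2][c:8](C#N)[c:5](C#N)[cH:1]1.[CH2:7]=[CH2:4]`: the cyano groups on C5 and C8, and on C10 the amide nitrogen, which also carries a methyl group and an acetyl group. The step drawn here, read from left to right, is a retro-Diels-Alder loss of an alkene from a bicyclooctadiene to an arene.

The reactant, `CC(=O)N(C)[C:10]1=[CH:11][C@@H:2]2[CH2:7][CH2:4][C@H:1]1[C:5](C#N)=[C:8]2C#N`, is bicyclic, with C1 and C2 as its bridgeheads, each bearing one hydrogen. Three bridges of two carbons join them. In the first, C10 stands on C1 and C11 on C2, and these two carbons are doubly bonded to each other. In the second, C5 stands on C1 and C8 on C2, again with a double bond between them. The third bridge is saturated: the methylene carbon C4 stands on C1, the methylene carbon C7 on C2, and a single bond joins C4 to C7. The neighbours of the bridgeheads differ as drawn: C1 has the amide-bearing C10 and the cyano-bearing C5, whereas C2 has the cyano-bearing C8 and C11, which carries a hydrogen.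

Two bonds break, C2-C7 and C1-C4, and no pair of atoms unbonded in the reactant is bonded in the products. The saturated bridge departs as ethene, `[CH2:7]=[CH2:4]`, in which C4-C7 is a double bond. The other product, `CC(=O)N(C)[c:10]1[cH:11][cH:2][c:8](C#N)[c:5](C#N)[cH:1]1`, has C1, C10, C11, C2, C8 and C5 as its benzene ring. In that ring, C2-C11, C2-C8, C10-C1 and C1-C5, drawn single in the reactant, and C11-C10 and C5-C8, drawn double there, are all bonds of the benzene ring.

The two levels differ in how the energy is computed, not in the structures: the geometries are those of B3LYP-D3(BJ)/def2-SVP; the comparison is of electronic energies in the gas phase; each reaction energy is taken between the separate, relaxed molecules of the two sides. This step's reaction energy reads 6.3 kcal/mol at B3LYP-D3(BJ)/def2-SVP and 9.0 kcal/mol at ωB97M-V/def2-TZVP; that is a shift of +2.7 kcal/mol. For this class (149 counted steps), the shift has its median at +3.6 kcal/mol; +2.4 kcal/mol to +5.3 kcal/mol holds eight of ten; this step, one of those counted, lies inside that span. Given a further step of the class, the reaction energy at ωB97M-V/def2-TZVP is estimated as the one at B3LYP-D3(BJ)/def2-SVP plus 3.6 kcal/mol, with a margin of 1.7 kcal/mol, as far as that span reaches from the median; what the margin covers is the shift's spread among the counted steps, not the error of either level. This step by the rule: 6.3 kcal/mol plus 3.6 kcal/mol comes to 9.9 kcal/mol, against 9.0 kcal/mol at ωB97M-V/def2-TZVP, a gap of 0.9 kcal/mol, inside the margin.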